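Look at this step with me: `C([C@@H]1[C@H]([C@H](O)[C@H]([C@H](Oc2ccc(c(c2)O)O)O1)O[C@H]1[C@H:7](O)[C@@:9]([O:8][C:6](C)=[O:5])(CO1)COC(=O)c1cc(O)c(cc1)O)O)O>>[C:6](=[O:8])([OH:5])C.[C@H]1([C@H]([C@H](O)[C@H]([C@H](Oc2ccc(O)c(O)c2)O1)O[C@@H]1OC[C:9](COC(=O)c2cc(O)c(O)cc2)=[C:7]1O)O)CO`. What sits on the reacting atoms? C9 carries four groups: the acetate through O8, a methylene with a dihydroxybenzoate ester on it, a ring methylene, and C7. Next door, C7 carries a hydroxyl group and the hydrogen H7, and its remaining neighbour is a ring carbon bearing two oxygens. The ring that holds these carbons has five atoms, one of them oxygen. And the acetate? Its carbonyl oxygen is O5, bonded to C6, and O8 is the link between C6 and the ring.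

Which bonds must change? O5-H7 forms, while O8-C9 and C7-H7 break. Compare the two sides and you also see that C6-O5 falls to a single bond, C6-O8 becomes double, and C9-C7 turns into a double bond, with the hydroxyl group staying on C7. The products are acetic acid and the unsaturated ring compound. The reaction is a loss of acetic acid from an acetate.

What do you want to ask of the transition state? How long are the three bonds there? Where does H7 stand between C7 and O5? How much double-bond character do C6-O8 and C9-C7 carry?

Take the two bonds that break: the calculation shows C7-H7 measuring 1.09 Å at the reactant end of the path and an O8-C9 distance of 1.45 Å at the start of the path. Now the saddle point. There you find O5-H7 measuring 1.30 Å and O8-C9 at 2.05 Å and C7-H7 at 1.31 Å in the transition structure. The new bond, for comparison, comes out with O5-H7 measuring 0.98 Å at the path's end.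

A word on how far each bond has changed: Wiberg bond orders stem from GFN2-xTB. The three bonds you have just measured show O5-H7 with a bond order of 0.37 at the transition state, C7-H7 with a bond order of 0.45 and O8-C9 with a bond order of 0.29. In the acetate unit you find C6-O5 with a bond order of 1.39 and C6-O8 with a bond order of 1.50. Between the two ring carbons stands C9-C7 with a bond order of 1.29.

Now for the energies: the zero is the starting minimum, in gas-phase free energy (298 K, 1 atm, low modes treated after Grimme). The neural network potential OrbMol v2 yielded both energies and geometries. The potential approximates ωB97M-V/def2-TZVPD. The electronic energies were corrected by a small network trained on like steps at the potential's target DFT level. How high is the climb to this saddle point? The computed answer is an activation barrier of 45.4 kcal/mol. And where does the step finish? Next comes a 1.0 kcal/mol reaction energy, between the two end minima, the products staying together as one complex. The barrier is that of one starting conformer. The drawing leaves out a hydrogen bond from the former H7 to a bridging oxygen, present at the end. Thermal terms stem from the potential without the correction.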